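In `[CH2:7]=[CH:6][CH:5]=[CH2:2].COC(=O)[C:4]#[C:9]c1ccccc1>>COC(=O)[C:4]1=[C:9](c2ccccc2)[CH2:2][CH:5]=[CH:6][CH2:7]1` two new bonds have to be made: C7-C4 and C2-C9. C7 is a methylene end of the diene `[CH2:7]=[CH:6][CH:5]=[CH2:2]`, and its new partner C4 is the alkyne carbon that bears the ester group. C2 is the other methylene end, and its new partner C9 is the alkyne carbon that bears the phenyl group. Bonds already present change as well: C7-C6 drops to a single bond, C5-C2 drops to a single bond, and C6-C5 rises to a double bond. C4-C9 is drawn triple on the left and double on the right. Atoms C2, C5, C6, C7, C4 and C9 make up the six-membered ring of the drawn product `COC(=O)C1=C(c2ccccc2)CC=CC1`. The step drawn here, read from left to right, is a Diels-Alder reaction with an alkyne as the dienophile. Turning an acyl group about its bond to the alkyne carbon can give more than one saddle point, and only one of them is given here, so its barrier is not shown to be the lowest; in a check of twelve reactions of ester and ketone alkynes (b3lyp-d3bj with def2-svp, three starts each, one group turned) two or three were found, the next about as high as the lowest on ten.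

The structures of the saddle point and of the minima on both sides come from an optimisation at B3LYP-D3(BJ)/def2-SVP, and at that saddle point the reacting atoms form a ring of six atoms. Every other level named below is a single point on those same structures. How high is the barrier, what is the reaction energy, and by how much does each number differ from level to level? What follows is electronic energy at B3LYP-D3(BJ)/def2-SVP in the gas phase, with each barrier counted from the separated molecules, wherever nothing else is named. The optimisation's own level gives a 15.6 kcal/mol barrier at B3LYP-D3(BJ)/def2-SVP in the gas phase, in electronic energy, above the separated molecules. For the whole step it gives a reaction energy of -63.8 kcal/mol at B3LYP-D3(BJ)/def2-SVP in the gas phase, in electronic energy, between the separate, relaxed molecules of the two sides.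

The first single point keeps the functional of the optimisation and changes the basis set. It gives an 18.2 kcal/mol barrier at B3LYP-D3(BJ)/def2-TZVP//B3LYP-D3(BJ)/def2-SVP in the gas phase, in electronic energy, above the separated molecules, along with a reaction energy of -55.4 kcal/mol at B3LYP-D3(BJ)/def2-TZVP//B3LYP-D3(BJ)/def2-SVP in the gas phase, in electronic energy, between the separate, relaxed molecules of the two sides. Going from B3LYP-D3(BJ)/def2-SVP to B3LYP-D3(BJ)/def2-TZVP//B3LYP-D3(BJ)/def2-SVP, in electronic energy in the gas phase, raises the barrier, counted from the separated molecules, by 2.6 kcal/mol.

Another functional comes next, with a basis set of its own. This single point gives an 18.4 kcal/mol barrier at M06-2X/6-31G(d)//B3LYP-D3(BJ)/def2-SVP in the gas phase, in electronic energy, above the separated molecules, along with a reaction energy of -66.7 kcal/mol at M06-2X/6-31G(d)//B3LYP-D3(BJ)/def2-SVP in the gas phase, in electronic energy, between the separate, relaxed molecules of the two sides. Going from B3LYP-D3(BJ)/def2-SVP to M06-2X/6-31G(d)//B3LYP-D3(BJ)/def2-SVP, in electronic energy in the gas phase, raises the barrier, counted from the separated molecules, by 2.8 kcal/mol.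

Three levels remain, one functional with three basis sets. The first of them shares its basis set with the optimisation and gives a 19.5 kcal/mol barrier at ωB97X-D/def2-SVP//B3LYP-D3(BJ)/def2-SVP in the gas phase, in electronic energy, above the separated molecules, along with a reaction energy of -70.6 kcal/mol at ωB97X-D/def2-SVP//B3LYP-D3(BJ)/def2-SVP in the gas phase, in electronic energy, between the separate, relaxed molecules of the two sides. Going from B3LYP-D3(BJ)/def2-SVP to ωB97X-D/def2-SVP//B3LYP-D3(BJ)/def2-SVP, in electronic energy in the gas phase, raises the barrier, counted from the separated molecules, by 3.9 kcal/mol. The second of the three gives a 21.0 kcal/mol barrier at ωB97X-D/6-311+G(d,p)//B3LYP-D3(BJ)/def2-SVP in the gas phase, in electronic energy, above the separated molecules, along with a reaction energy of -64.0 kcal/mol at ωB97X-D/6-311+G(d,p)//B3LYP-D3(BJ)/def2-SVP in the gas phase, in electronic energy, between the separate, relaxed molecules of the two sides. Going from B3LYP-D3(BJ)/def2-SVP to ωB97X-D/6-311+G(d,p)//B3LYP-D3(BJ)/def2-SVP, in electronic energy in the gas phase, raises the barrier, counted from the separated molecules, by 5.4 kcal/mol. The third gives a 22.3 kcal/mol barrier at ωB97X-D/def2-TZVP//B3LYP-D3(BJ)/def2-SVP in the gas phase, in electronic energy, above the separated molecules, along with a reaction energy of -62.3 kcal/mol at ωB97X-D/def2-TZVP//B3LYP-D3(BJ)/def2-SVP in the gas phase, in electronic energy, between the separate, relaxed molecules of the two sides. Going from B3LYP-D3(BJ)/def2-SVP to ωB97X-D/def2-TZVP//B3LYP-D3(BJ)/def2-SVP, in electronic energy in the gas phase, raises the barrier, counted from the separated molecules, by 6.7 kcal/mol.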